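`Br[C:10]([CH:1]=[CH2:6])=[CH2:3].C[N:9](C)/[CH:8]=[CH:5]/C=O`

Two carbon-carbon bonds have to be made in this step: C6-C5 forms and C3-C8 forms. No bond is broken outright. The diene `Br[C:10]([CH:1]=[CH2:6])=[CH2:3]` offers its two methylene ends, C6 and C3, and carries bromine on C10. Its partner `C[N:9](C)/[CH:8]=[CH:5]/C=O` offers the double bond C5-C8, with the dimethylamino nitrogen N9 on C8 and the aldehyde group on C5. As the drawn structures show, C6-C1 drops to a single bond, C10-C3 drops to a single bond and C5-C8 drops to a single bond, while C1-C10 rises to a double bond. The product `CN(C)[C@H]1CC(Br)=CC[C@@H]1C=O` is a six-membered carbocycle that keeps bromine on its remaining double bond and bears the amino and aldehyde groups on neighbouring ring carbons.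

At the saddle point, six of the seven labelled atoms form a ring; the seventh, N9, lies outside it, and with it the bond N9-C8, which the computed bond orders count among those that change. The diene is s-cis there and the approach is exo.

The stationary points, that is the saddle point and the minima on both sides, were optimised at B3LYP-D3(BJ)/def2-SVP in the gas phase; every other level discussed below is a single point on those geometries. Two questions are then open. How high is the barrier of this step at each level? And by how much does each of the other levels differ from the level of the geometries? As to conventions, the level is B3LYP-D3(BJ)/def2-SVP in the gas phase and the energies are given in electronic energy, unless something else is named; a barrier is counted from the separated molecules.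

At the level of the optimisation itself, the calculation finds a barrier of 16.6 kcal/mol in electronic energy above the separated molecules at B3LYP-D3(BJ)/def2-SVP in the gas phase. The single points on these structures yield a barrier of 29.0 kcal/mol in electronic energy above the separated molecules at B3LYP/6-31G(d)//B3LYP-D3(BJ)/def2-SVP in the gas phase. Next in the series stands a barrier of 14.5 kcal/mol in electronic energy above the separated molecules at PBE0-D3(BJ)/def2-SVP//B3LYP-D3(BJ)/def2-SVP in the gas phase. The remaining level returns a barrier of 24.0 kcal/mol in electronic energy above the separated molecules at ωB97X-D/def2-TZVP//B3LYP-D3(BJ)/def2-SVP in the gas phase.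

The reaction energies are a separate matter. For the cycloadduct against the two reactants, the optimisation level has a reaction energy of -27.9 kcal/mol in electronic energy between the separate, relaxed molecules of the two sides at B3LYP-D3(BJ)/def2-SVP in the gas phase. The corresponding single points provide a reaction energy of -19.8 kcal/mol in electronic energy between the separate, relaxed molecules of the two sides at B3LYP/6-31G(d)//B3LYP-D3(BJ)/def2-SVP in the gas phase. Then comes a reaction energy of -37.4 kcal/mol in electronic energy between the separate, relaxed molecules of the two sides at PBE0-D3(BJ)/def2-SVP//B3LYP-D3(BJ)/def2-SVP in the gas phase. The series closes with a reaction energy of -30.6 kcal/mol in electronic energy between the separate, relaxed molecules of the two sides at ωB97X-D/def2-TZVP//B3LYP-D3(BJ)/def2-SVP in the gas phase.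

What remains is the difference of each barrier from that of the geometries' own level, for this one saddle point and these levels alone. Set against B3LYP-D3(BJ)/def2-SVP, B3LYP/6-31G(d)//B3LYP-D3(BJ)/def2-SVP raises the barrier, counted from the separated molecules, by 12.4 kcal/mol, both in electronic energy in the gas phase. Set against B3LYP-D3(BJ)/def2-SVP, PBE0-D3(BJ)/def2-SVP//B3LYP-D3(BJ)/def2-SVP lowers the barrier, counted from the separated molecules, by 2.2 kcal/mol, both in electronic energy in the gas phase. Set against B3LYP-D3(BJ)/def2-SVP, ωB97X-D/def2-TZVP//B3LYP-D3(BJ)/def2-SVP raises the barrier, counted from the separated molecules, by 7.4 kcal/mol, both in electronic energy in the gas phase.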